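What happens in `C1N(CN2C(=O)/C(c3c(Br)c([cH:6][cH:7][c:1]32)C)=N\NC(c2cc(c(c(OC)c2)OC)OC)=O)CCC1.[CH3:8]>>O=C1N(CN2CCCC2)[C:1]2[C@H:7]([CH:6]=C(C(Br)=C2/C1=N/NC(=O)c1cc(c(c(c1)OC)OC)OC)C)[CH3:8]`?

The forecaster's first thought was that the methyl radical would attack C7, an unsubstituted carbon of the benzo ring. It reasoned that the addition would cost that ring its aromatic character.

What happens here is an attack of a small carbon radical on a ring carbon of a six-membered aromatic ring.

In the drawn product the new bond C7-C8 forms, and C7 carries the methyl group and its hydrogen. C1-C7 and C7-C6 each drop to a single bond there. C1 bears the ring nitrogen.

How high should the barrier be? The forecaster judged methyl to be a reactive, nearly neutral radical. It expected an exothermic step with a real electronic barrier because the ring would lose its aromatic character. The forecaster thought this substrate should accept the radical more easily than plain benzene. It reasoned that the nitrogen lone pair at C1 would stabilize the new radical. It also mistakenly expected delocalization through the ring-fusion carbon into the hydrazone and the five-membered ring to help; the fusion carbon that bears the hydrazone is meta to C7, so the radical cannot spread into that group. The forecaster expected an entropy penalty in the free energy because two species would combine into one. It concluded that entropy would be the main cost of the barrier.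

What should the transition state look like? The forecaster reasoned that an exothermic step should have an early transition state. It pictured the methyl carbon far from C7 there and C7 only slightly pyramidalized. It expected C7-C8 to be slightly longer than in additions to unactivated arenes.

Now the calculation. In what follows, gas-phase free energy (Grimme's treatment of low modes, 1 atm and 298 K) is meant, measured from the separate molecules. The origin of the geometries and energies is OrbMol v2, a neural network potential. The step comes out with a 19.9 kcal/mol barrier. The blind forecast of 14.0 kcal/mol for the barrier came out 5.9 kcal/mol too low. For the two sides of the step, the computation returns a reaction energy that comes to -3.3 kcal/mol between the separate, relaxed molecules of both sides. The path began from one initial conformer.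

How do the ring bonds at C7 compare across the three structures? The geometries give C1-C7 measuring 1.37 Å in the path's first minimum, C1-C7 measuring 1.40 Å at the saddle point and C1-C7 measuring 1.48 Å at the end of the path. The neighbouring ring bond shows C7-C6 measuring 1.39 Å at the reactant end of the path, C7-C6 measuring 1.42 Å at the saddle point and C7-C6 measuring 1.50 Å at the product end of the path.

The remaining question is the new bond itself. The optimised structures have C7-C8 at 1.55 Å at the path's product end, beside a C7-C8 length of 2.20 Å in the transition structure. The forecast of 2.30 Å for C7-C8 came out 0.10 Å too long. The potential aims to copy ωB97M-V in def2-TZVPD. One shift fitted to DFT on steps of this kind raised the energy of the separated reactants by four tenths of a kcal/mol.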